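`N#Cc1ccc([C:8](/[CH:4]=[CH:6]\[CH:9]=[CH2:1])=[O:5])cc1`

One bond has to be made here: C1-O5 forms, joining the terminal methylene carbon of the dienone `[CH2:1]=[CH:9]/[CH:6]=[CH:4]\[C:8](=[O:5])c1ccc(C#N)cc1` to its own carbonyl oxygen. No bond breaks outright. The others change their order around the chain. C1-C9 drops to a single bond, C9-C6 rises to a double bond, C6-C4 drops to a single bond, C4-C8 rises to a double bond, and C8-O5 drops to a single bond. With labels the change reads `N#Cc1ccc([C:8](/[CH:4]=[CH:6]\[CH:9]=[CH2:1])=[O:5])cc1>>N#Cc1ccc([C:8]2=[CH:4][CH:6]=[CH:9][CH2:1][O:5]2)cc1`. The product `N#Cc1ccc([C:8]2=[CH:4][CH:6]=[CH:9][CH2:1][O:5]2)cc1` is a six-membered ring holding one oxygen, and the cyanophenyl group stays on C8 throughout. The cis arrangement drawn at the double bond between C4 and C6 puts the vinyl end and the carbonyl group on the same side of the chain, so the two ends that have to meet belong to one molecule and nothing else is needed.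

For anyone planning to make or to keep such a dienone, two things are open. How high is the climb to the saddle point of this ring closure? And how far does that number depend on the method chosen for the energy?

A word on conventions comes before any energy: what follows is electronic energy at B3LYP-D3(BJ)/def2-SVP in the gas phase wherever nothing else is named, with each barrier counted from the reactant at its lowest located minimum. The saddle point and the minima on both sides were optimised at that level, and every other level named below is a single energy evaluation on those structures.

For the ring closure the calculation finds a barrier in electronic energy above the reactant at its lowest located minimum at B3LYP-D3(BJ)/def2-SVP in the gas phase that comes to 20.9 kcal/mol. Ring and open chain are separated by a reaction energy in electronic energy between the separate, relaxed molecules of the two sides at B3LYP-D3(BJ)/def2-SVP in the gas phase that comes to -1.9 kcal/mol.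

What do the other methods make of the same structures? Keeping the basis set and exchanging the method, the next result is a barrier in electronic energy above the reactant at its lowest located minimum at PBE0-D3(BJ)/def2-SVP//B3LYP-D3(BJ)/def2-SVP in the gas phase that comes to 19.7 kcal/mol. Against the starting point, going from B3LYP-D3(BJ)/def2-SVP to PBE0-D3(BJ)/def2-SVP//B3LYP-D3(BJ)/def2-SVP, in electronic energy in the gas phase, lowers the barrier, counted from the reactant at its lowest located minimum, by 1.2 kcal/mol. The two sides of the step are then set apart by a reaction energy in electronic energy between the separate, relaxed molecules of the two sides at PBE0-D3(BJ)/def2-SVP//B3LYP-D3(BJ)/def2-SVP in the gas phase that comes to -6.5 kcal/mol.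

Next in line, still with the same basis set, comes a barrier in electronic energy above the reactant at its lowest located minimum at ωB97X-D/def2-SVP//B3LYP-D3(BJ)/def2-SVP in the gas phase that comes to 22.5 kcal/mol. Here going from B3LYP-D3(BJ)/def2-SVP to ωB97X-D/def2-SVP//B3LYP-D3(BJ)/def2-SVP, in electronic energy in the gas phase, raises the barrier, counted from the reactant at its lowest located minimum, by 1.5 kcal/mol. Ring closure comes with a reaction energy in electronic energy between the separate, relaxed molecules of the two sides at ωB97X-D/def2-SVP//B3LYP-D3(BJ)/def2-SVP in the gas phase that comes to -4.7 kcal/mol.

The remaining level changes both method and basis set, and it yields a barrier in electronic energy above the reactant at its lowest located minimum at ωB97M-V/def2-TZVP//B3LYP-D3(BJ)/def2-SVP in the gas phase that comes to 22.0 kcal/mol. In this case going from B3LYP-D3(BJ)/def2-SVP to ωB97M-V/def2-TZVP//B3LYP-D3(BJ)/def2-SVP, in electronic energy in the gas phase, raises the barrier, counted from the reactant at its lowest located minimum, by 1.1 kcal/mol. For product against starting dienone, the result is a reaction energy in electronic energy between the separate, relaxed molecules of the two sides at ωB97M-V/def2-TZVP//B3LYP-D3(BJ)/def2-SVP in the gas phase that comes to -3.6 kcal/mol.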